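Which carbon of the double bond ends up on the terminal nitrogen of the diazo compound? I start from what is drawn. One molecule is `C[C:1](C)=[N+:5]=[N-:7]`, a diazo compound. The other is `C/[CH:9]=[CH:6]/C1CCC1`, an alkene. I read off the atoms. C1 is the diazo carbon and carries two methyl groups. N5 is the central nitrogen, with a formal positive charge. N7 is the terminal nitrogen, with a formal negative charge. In the alkene, C9 carries a methyl group and C6 carries a cyclobutyl group, a ring of four carbons. Each alkene carbon also carries one hydrogen. The methyl and cyclobutyl groups are drawn on opposite sides of the double bond.

Now the connections. The three atoms C1, N5 and N7 span the two alkene carbons, and a ring of five atoms closes. Two new bonds are needed, one from C1 and one from N7. The alkene has two ends. That gives two ways, and I write both down.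

Path 1 is `C[C:1](C)=[N+:5]=[N-:7].C/[CH:9]=[CH:6]/C1CCC1>>C[C:1]1(C)[N:5]=[N:7][C@@H:6](C2CCC2)[C@@H:9]1C`. Here C1-C9 forms and N7-C6 forms. C1-N5 drops to a single bond, and C9-C6 drops to a single bond. The ring runs C1, N5, N7, C6, C9, and the cyclobutyl group stands on the carbon bonded to N7.

Path 2 is `C[C:1](C)=[N+:5]=[N-:7].C/[CH:9]=[CH:6]/C1CCC1>>C[C:1]1(C)[N:5]=[N:7][C@@H:9](C)[C@@H:6]1C1CCC1`. Here C1-C6 forms and N7-C9 forms. C1-N5 drops to a single bond, and C6-C9 drops to a single bond. The ring runs C1, N5, N7, C9, C6, and the cyclobutyl group stands on the carbon bonded to C1.

Both rings hold the same ring atoms. The placing of the two alkene substituents is what differs. Three questions stay open. How far have the new bonds come at each transition state? How high is each barrier? Can energy tell the two paths apart?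

I need a measure for the bonds. Bond orders are Wiberg bond orders in the IAO basis, at B3LYP-D3(BJ)/def2-SVP. I go into path 1. At its transition state the reacting atoms form a ring of five atoms. C1-C9 stands at 34% of its change in bond order at the transition state of path 1, and N7-C6 stands at 30% of its change in bond order. I turn to path 2, where the reacting atoms again form a ring of five atoms. C1-C6 stands at 33% of its change in bond order at the transition state of path 2, and N7-C9 stands at 31% of its change in bond order. Where do these saddle points lie on the way from molecules to rings? The transition state is early in both paths.

Now I want the heights. What follows is electronic energy at ωB97M-V/def2-TZVP on geometries from B3LYP-D3(BJ)/def2-SVP in the gas phase, with each barrier counted from the separated molecules, wherever nothing else is named. Both paths start from the same two molecules. Side by side, the barrier in electronic energy above the separated molecules at ωB97M-V/def2-TZVP//B3LYP-D3(BJ)/def2-SVP in the gas phase on path 2, 15.3 kcal/mol, and that on path 1, 14.5 kcal/mol, are about the same. How wide is the gap? The barrier in electronic energy above the separated molecules at ωB97M-V/def2-TZVP//B3LYP-D3(BJ)/def2-SVP in the gas phase of path 1 and that of path 2 lie 0.8 kcal/mol apart, which counts as about the same. Is there a winner to name? Path 1 and path 2 lie too close to name a winner.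

I look at the two rings as products. The reaction energy in electronic energy between the separate, relaxed molecules of the two sides at ωB97M-V/def2-TZVP//B3LYP-D3(BJ)/def2-SVP in the gas phase on path 2, -43.6 kcal/mol, and that on path 1, -43.5 kcal/mol, are about the same.

Back to the transition states and their bonds. The two paths are about the same in the mean share of their change in bond order that the two forming bonds have made and the synchronicity, all at the transition state. In path 1, which forming bond has come further? C1-C9 and N7-C6 are about equally far along at the transition state of path 1. And in path 2? C1-C6 and N7-C9 are about equally far along at the transition state of path 2.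

One last look at the two paths, with the functional that gave the geometries. The barrier in electronic energy above the separated molecules at B3LYP-D3(BJ)/def2-SVP in the gas phase on path 2, 12.1 kcal/mol, and that on path 1, 11.3 kcal/mol, are about the same.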